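Notes to self: nitrone plus alkyne, two members, one group changed. As drawn, the cyclic nitrone `C[C:6]1=[N+:3]([O-:7])CCC1` has a methyl on C6, and C6 is double-bonded to N3, which carries O7. The ethyl member runs `C[C:6]1=[N+:3]([O-:7])CCC1.CC[C:1]#[C:5]C>>CC[C:1]1=[C:5](C)[O:7][N:3]2CCC[C@@:6]21C`, and the methoxymethyl member runs `C[C:6]1=[N+:3]([O-:7])CCC1.COC[C:1]#[C:5]C>>COC[C:1]1=[C:5](C)[O:7][N:3]2CCC[C@@:6]21C`. In both, the alkyne has a methyl on C5 and the varied group on C1. Two bonds form, C6-C1 and O7-C5, C1-C5 drops from a triple to a double bond, and C6-N3 drops to a single bond. The product has a new five-membered ring made of C1, C5, O7, N3 and C6.

The change sits on C1, an atom that gains a bond. Both groups attach through a methylene. Behind it, the ethyl group has a carbon and the methoxymethyl group has an oxygen.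

The forecaster reasoned that this oxygen would pull density out of the methylene. It thought the alkyne's empty orbital would sink slightly and make a better partner for the nitrone. The forecaster expected the effect to be weak because the methylene insulates the oxygen. It judged the two groups alike at the forming C6-C1 bond. The forecaster concluded that the two barriers would come out about the same, with the methoxymethyl member marginally lower.

Unless the sentence names something else, read every energy as electronic energy at ωB97M-V/def2-TZVP on geometries from B3LYP-D3(BJ)/def2-SVP in the gas phase and every barrier as measured from the separated molecules. On the two barriers, the blind forecast that the two barriers would come out about the same does not hold: the barrier in electronic energy above the separated molecules at ωB97M-V/def2-TZVP//B3LYP-D3(BJ)/def2-SVP in the gas phase for the methoxymethyl member, 13.7 kcal/mol, is lower than that for the ethyl member, 15.9 kcal/mol. The blind forecast of 0.6 kcal/mol for the gap between the two barriers in electronic energy above the separated molecules at ωB97M-V/def2-TZVP//B3LYP-D3(BJ)/def2-SVP in the gas phase came out 1.6 kcal/mol too small. Going from the ethyl group to the methoxymethyl group on C1, the barrier in electronic energy above the separated molecules at ωB97M-V/def2-TZVP//B3LYP-D3(BJ)/def2-SVP in the gas phase of the methoxymethyl member lies 2.2 kcal/mol below that of the ethyl member.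

Now each transition state. By bond order is meant the Wiberg bond order in the IAO basis, by charge the IAO charge, at B3LYP-D3(BJ)/def2-SVP. The transition state is early in both members.

The varied group stands on C1. The bond to ask about next is C6-C1, then O7-C5 at the other alkyne carbon, and then the charges on the reacting atoms. The two members are about the same in the share of its change in bond order that C6-C1 has made, the share of its change in bond order that O7-C5 has made, the charge on C6, the charge on O7 and the charge on C5, all at the transition state. On C1 itself, the charge on C1 at the transition state of the methoxymethyl member, -0.17 e, is more negative than that at the transition state of the ethyl member, -0.14 e.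

At the end of the step, with the fused ring closed, the reaction energy in electronic energy between the separate, relaxed molecules of the two sides at ωB97M-V/def2-TZVP//B3LYP-D3(BJ)/def2-SVP in the gas phase for the ethyl member, -46.1 kcal/mol, is higher than that for the methoxymethyl member, -49.8 kcal/mol. Finally, back at the barriers, the barrier in electronic energy above the separated molecules at B3LYP-D3(BJ)/def2-SVP in the gas phase for the ethyl member, 11.5 kcal/mol, is higher than that for the methoxymethyl member, 9.4 kcal/mol.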